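`COC[CH2:7][C:1](C)(C)[N+:4](=[O:6])[O-:3]`

The nitro group of the reactant sits on C1, which also carries two methyl groups, and the adjacent C7 bears H7, a second hydrogen and a methoxymethyl group. The step as drawn is `COC[CH2:7][C:1](C)(C)[N+:4](=[O:6])[O-:3]>>COC[CH:7]=[C:1](C)C.[N:4](=[O:6])[OH:3]`. As drawn, from left to right, this step is a five-centre loss of nitrous acid from a nitroalkane. The reactant `COC[CH2:7][C:1](C)(C)[N+:4](=[O:6])[O-:3]` is one neutral molecule: within its nitro group, N4 carries a formal positive charge, O3 a formal negative charge, and O6 is doubly bonded to N4. The product side holds two separate molecules. One is `COC[CH:7]=[C:1](C)C`, an ether with a carbon-carbon double bond between C7 and C1; the other is nitrous acid, `[O:6]=[N:4][OH:3]`. H7-O3 forms as H7 passes from C7 to O3, and H7-C7 breaks. C1-N4 breaks as well, which separates the nitrogen and its two oxygens from the carbon skeleton. C7-C1 rises to a double bond. In nitrous acid, N4 is doubly bonded to O6 and singly bonded to O3, O3 carries the former H7 as a hydroxyl hydrogen, and no atom bears a formal charge. The energies are electronic, in the gas phase; both levels are run on one set of geometries, from B3LYP-D3(BJ)/def2-SVP; a reaction energy is the difference between the separate, relaxed molecules of the two sides. The reaction energy of this step is 28.1 kcal/mol at B3LYP-D3(BJ)/def2-SVP, 20.7 kcal/mol at B3LYP-D3(BJ)/def2-TZVP; the shift is -7.4 kcal/mol. Among the 94 steps counted for this class, shifts run from -7.4 kcal/mol to -5.5 kcal/mol in eight cases of ten, with a median of -6.4 kcal/mol; this step is among those counted and lies at the lower end of that span. As to a further step of the class, take 6.4 kcal/mol off its reaction energy at B3LYP-D3(BJ)/def2-SVP to estimate the one at B3LYP-D3(BJ)/def2-TZVP, usually to within 1.0 kcal/mol (how far that span reaches from its median); the margin tells how well the one level can stand in for the other in this class, not how accurate either is. Applied to this step, the rule turns 28.1 kcal/mol into 21.7 kcal/mol (less 6.4 kcal/mol); the value computed at B3LYP-D3(BJ)/def2-TZVP is 20.7 kcal/mol, a gap of 1.0 kcal/mol, inside the margin; taken over unchanged, the value at B3LYP-D3(BJ)/def2-SVP would lie 7.4 kcal/mol from the one at B3LYP-D3(BJ)/def2-TZVP.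

How often such an estimate holds was counted on some computed cases of the class; for further cases it may hold less often.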